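A: On seeing `C[O:1][C:4](N)(O)[CH:8]=[CH2:9]` beside `C[O:1][CH2:9]/[CH:8]=[C:4](\N)O`, the forecaster thought of the methoxy oxygen O1 as leaving one end of a three-carbon unit and bonding at the other end.

B: The drawn structures say that much. C4-O1 breaks and C9-O1 forms. C8-C9 drops to a single bond, and C4-C8 rises to a double bond. The reacting atoms O1, C4, C8 and C9 make a ring of four atoms at the saddle point. What did the forecaster make of the groups on C4?

A: The forecaster reasoned that the amino and hydroxy groups on C4 would stabilise positive charge growing there as the bond to O1 stretches. It thought that O1 would keep much of its negative charge. The forecaster pictured something like a tight ion pair, with both partial bonds to O1 expected to be long.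

B: And which of the two would be longer?

A: The forecaster expected C9-O1 to be the longer one, since it judged C9 to be only weakly electrophilic. It reasoned that cleavage at C4 would be further along than bonding at C9.

B: Where would that put the transition state?

A: The forecaster reasoned that advanced cleavage and less advanced bond formation should balance to a central transition state. On the barrier, the forecaster argued that shifts of this kind would ordinarily be costly, and it expected the stabilisation at C4 to reduce the cost considerably.

B: Then the geometry. What does the saddle point look like?

A: The calculation gives lengths of 2.25 Å for C9-O1 and 2.46 Å for C4-O1 at the transition state.

B: Before bond orders, a definition.

A: Here by bond order is meant the Wiberg bond order in the IAO basis, by charge the IAO charge, at B3LYP-D3(BJ)/def2-SVP on the data set's geometries. The calculation gives C9-O1 with a bond order of 0.30 at the transition state and C4-O1 with a bond order of 0.16. On how far each has come: C9-O1 stands at 32% of its change in bond order, and C4-O1 stands at 83% of its change in bond order.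

B: And the carbon chain, and the charges?

A: The calculation gives C8-C9 with a bond order of 1.60 and C4-C8 with a bond order of 1.20. For the charges it gives C4 with a charge of 0.45 e and O1 with a charge of -0.68 e.

B: Now the energies. State the convention.

A: In what comes next, energies are given in electronic energy at B3LYP-D3/TZVP in the gas phase, unless something else is named, and a barrier is counted from the reactant as the data set optimised it on its own. The energies are the RGD1 data set's own, at B3LYP-D3/TZVP; the set assigned the saddle point to this reaction with a trained classifier and reports no path followed from it at a DFT level; bond orders and charges are ours, at B3LYP-D3(BJ)/def2-SVP on the data set's geometries. The calculation gives a barrier of 47.5 kcal/mol in electronic energy at B3LYP-D3/TZVP in the gas phase (above the reactant as the data set optimised it on its own).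

B: And the two sides against each other?

A: The calculation gives a reaction energy of 0.4 kcal/mol in electronic energy at B3LYP-D3/TZVP in the gas phase (between the molecules of the two sides, each as the data set optimised it on its own). For the back reaction it gives a 47.1 kcal/mol reverse barrier in electronic energy at B3LYP-D3/TZVP in the gas phase (above the product as the data set optimised it on its own).

B: Take the guesses one at a time. The forming bond?

A: For that length, the blind forecast of 2.30 Å for C9-O1 at the transition state came out 0.05 Å too long, which counts as a hit.

B: The breaking bond?

A: There, the forecast of 2.10 Å for C4-O1 came out 0.36 Å too short.

B: The position of the transition state?

A: The calculation finds that on average the two forming and breaking bonds stand at 57% of their change in bond order, and the blind forecast that the transition state would be central holds: this is a central transition state.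

B: And the height?

A: On the energy, the blind forecast of 30.0 kcal/mol for the barrier in electronic energy at B3LYP-D3/TZVP in the gas phase (above the reactant as the data set optimised it on its own) came out 17.5 kcal/mol too low.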